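How far has each of the three forming and breaking bonds come at the saddle point of this ene-type step, and what does the climb cost?

Structures to begin with. The reactants are `O=C(O)[C:4](=[CH2:3])[CH3:1]` and `N[N:7]=[CH2:5]`, and the single product is `N[N:7]([CH3:5])[CH2:3][C:4](C(=O)O)=[CH2:1]`. In the acid, C4 carries the carboxylic acid group, a double bond to the methylene C3 and a single bond to the methyl carbon C1, which holds H1. In the other reactant, N7 is double-bonded to the methylene C5 and bears an amino group.

Setting reactant and product drawings side by side: N7-C3 forms, C5-H1 forms, and C1-H1 breaks. The double bonds shift as well. C1-C4 rises to a double bond, C4-C3 drops to a single bond, and C5-N7 drops to a single bond. The reacting atoms C1, C4, C3, N7, C5 and H1 form a ring of six atoms at the transition state. The acid group stays on C4 and the amino group on N7 in both drawings.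

Open questions for me: is the heavy-atom bond or the hydrogen transfer further changed at the saddle point? Where does H1 sit between C1 and C5? How high is the barrier?

The energies are electronic energies at B3LYP-D3/TZVP in the gas phase, each side as the set optimised it, each molecule on its own: the energies and the saddle point come from the RGD1 data set, which assigned the saddle point to this reaction with a trained classifier and reports no path followed from it at a DFT level. Ours are the bond orders (Wiberg, IAO basis) and the IAO charges, at B3LYP-D3(BJ)/def2-SVP on the set's geometries.

Geometry comes next. The optimised saddle point has lengths of 1.70 Å for C5-H1 and 1.56 Å for N7-C3 and 1.22 Å for C1-H1 at the transition state. For the two new bonds, the bond orders say that the bond order of N7-C3 at the transition state, 0.83, is larger than that of C5-H1, 0.26. Put as shares of each bond's own change: N7-C3 stands at 84% of its change in bond order at the transition state, while C5-H1 stands at 28% of its change in bond order. On the two bonds that hold H1: C1-H1 and C5-H1 are about equally far along at the transition state. The breaking bond shows up as C1-H1 with a bond order of 0.68 at the transition state.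

What about the pi framework? In the allyl part the calculation finds C1-C4 with a bond order of 1.25 and C4-C3 with a bond order of 1.10. On the hydrazone side there is C5-N7 with a bond order of 1.37.

Does the saddle point look like reactants or like product overall? Averaging gives the answer: on average the three forming and breaking bonds stand at 47% of their change in bond order at the transition state, and the transition state is central.

Now the energies. The computed climb is a 36.2 kcal/mol barrier above the separate reactants. Comparing the two sides gives a -4.2 kcal/mol reaction energy. For the back reaction the calculation has a 40.4 kcal/mol reverse barrier above the product.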